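Bonds to make and break in `C[Si](C)(C)[C@H:1]([CH:4]=[CH2:6])[O:8][C:5](C)=[CH2:9]>>C[Si](C)(C)/[CH:1]=[CH:4]\[CH2:6][CH2:9][C:5](C)=[O:8]`: C9-C6 forms, O8-C1 breaks. The step drawn here, read from left to right, is a Claisen-type [3,3]-sigmatropic rearrangement of an allyl vinyl or allyl aryl ether, sulfide or amine. Reactant: an ether, with O8 joining C1 and C5. C1 is a stereocentre as drawn and carries a hydrogen, a trimethylsilyl group and a vinyl group made of C4 and C6, with C6 as its methylene end. C5 carries a methyl group and has a double bond to the methylene carbon C9. Product: an open-chain ketone. C5-O8 rises to a double bond, and that is the carbonyl. C9-C5 drops to a single bond. At the other end of the chain, C1-C4 rises to a double bond and C4-C6 drops to a single bond. In the product, the trimethylsilyl group and C6 are drawn cis across the C1-C4 double bond, and C1 is no longer a stereocentre. C6 and C9 are now neighbouring methylene groups between C4 and C5. At the saddle point, C1, C4, C6, C9, C5 and O8 form a ring of six atoms, a chair. The structures are the gas-phase ones throughout, and a solvent model is laid on them in single-point calculations; a barrier is counted from the reactant at its lowest located minimum; the barriers told here are electronic energies, all at B3LYP-D3(BJ)/def2-SVP. This step's barrier stands at 27.7 kcal/mol in the gas phase and at 26.4 kcal/mol in a conductor-like polarizable continuum model of acetonitrile, and the shift is -1.3 kcal/mol. Across the 2,229 steps counted in this class, the median of the shifts is -1.2 kcal/mol, and -2.1 kcal/mol to -0.2 kcal/mol is the span of eight in ten; this step is one of the counted; it lies within that span. As for a further step of this class, take 1.2 kcal/mol off the value in the gas phase, and the result estimates that step's barrier in the conductor-like model of acetonitrile; the margin on that is 1.0 kcal/mol, the farthest that the span runs from its median; what the margin covers is the shift's spread among the counted steps, not a model's error; the margin of this class is larger than half of its median shift (1.0 kcal/mol against 1.2 kcal/mol): in eight of ten counted steps the barrier shifts the same way, by -2.1 kcal/mol at one end and -0.2 kcal/mol at the other. On the present step 27.7 kcal/mol less 1.2 kcal/mol comes out at 26.5 kcal/mol, while the conductor-like model of acetonitrile gives 26.4 kcal/mol, so that 0.1 kcal/mol lies between the two, inside the margin; with nothing taken off the gap would be 1.3 kcal/mol.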